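We start with a ring of five atoms, the reacting atoms at the saddle point of `COC(=O)c1ccc([S@:3](=O)[O:9][CH2:1][C:4]#[CH:2])cc1>>COC(=O)c1ccc([S@@:3](=O)([CH:2]=[C:4]=[CH2:1])=[O:9])cc1`. Going round that ring, we meet S3, O9, C1, C4 and C2.

The step drawn here, read from left to right, is a [2,3] rearrangement of a propargyl sulfinate to an allenyl sulfone.

Let us read the two sides on the board. On the left, S3 is bonded to O9, O9 to the methylene carbon C1, and C1 to C4, which carries a triple bond to the terminal carbon C2. On the right, S3 is bonded to C2, and the chain C2, C4, C1 is an allene with a methylene end. So C2-S3 forms and C1-O9 breaks. C4-C1 rises to a double bond, and so does O9-S3. C2-C4 is drawn triple on the left and double on the right. The aryl ring with its ester group is drawn alike on both sides.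

We take the saddle point and the minima on both sides from an optimisation at B3LYP-D3(BJ)/def2-SVP, and every other level here is a single point on those geometries. That leaves us three questions. How high is the barrier at each level? What is the reaction energy at each level? How far does each single point stand from the geometry's own level?

Barriers are counted from the reactant at its lowest located minimum; unless something else is named they are given in electronic energy, in the gas phase, at B3LYP-D3(BJ)/def2-SVP.

The column on the board opens with a barrier of 32.4 kcal/mol in electronic energy above the reactant at its lowest located minimum at B3LYP-D3(BJ)/def2-SVP in the gas phase. Changing the basis set, we write beneath it a barrier of 26.5 kcal/mol in electronic energy above the reactant at its lowest located minimum at B3LYP-D3(BJ)/def2-TZVP//B3LYP-D3(BJ)/def2-SVP in the gas phase. Now we bring in a second functional, and the next line holds a barrier of 33.7 kcal/mol in electronic energy above the reactant at its lowest located minimum at ωB97X-D/def2-SVP//B3LYP-D3(BJ)/def2-SVP in the gas phase. With its other basis set, we have a barrier of 27.3 kcal/mol in electronic energy above the reactant at its lowest located minimum at ωB97X-D/def2-TZVP//B3LYP-D3(BJ)/def2-SVP in the gas phase. A third functional completes the column, with a barrier of 28.1 kcal/mol in electronic energy above the reactant at its lowest located minimum at ωB97M-V/def2-TZVP//B3LYP-D3(BJ)/def2-SVP in the gas phase.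

Now we turn to the two ends of the step, taking the levels in the same order. We begin this second column with a reaction energy in electronic energy between the separate, relaxed molecules of the two sides at B3LYP-D3(BJ)/def2-SVP in the gas phase that comes to -1.8 kcal/mol. Under it goes a reaction energy in electronic energy between the separate, relaxed molecules of the two sides at B3LYP-D3(BJ)/def2-TZVP//B3LYP-D3(BJ)/def2-SVP in the gas phase that comes to -16.2 kcal/mol. The second functional brings a reaction energy in electronic energy between the separate, relaxed molecules of the two sides at ωB97X-D/def2-SVP//B3LYP-D3(BJ)/def2-SVP in the gas phase that comes to -2.8 kcal/mol. Its other basis set brings a reaction energy in electronic energy between the separate, relaxed molecules of the two sides at ωB97X-D/def2-TZVP//B3LYP-D3(BJ)/def2-SVP in the gas phase that comes to -16.9 kcal/mol. For the third functional, we note a reaction energy in electronic energy between the separate, relaxed molecules of the two sides at ωB97M-V/def2-TZVP//B3LYP-D3(BJ)/def2-SVP in the gas phase that comes to -14.2 kcal/mol.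

That leaves the last question, and we set each single point against the geometry's own level, line by line. For the change of basis set, going from B3LYP-D3(BJ)/def2-SVP to B3LYP-D3(BJ)/def2-TZVP//B3LYP-D3(BJ)/def2-SVP, in electronic energy in the gas phase, lowers the barrier, counted from the reactant at its lowest located minimum, by 5.9 kcal/mol. Moving to the second functional, going from B3LYP-D3(BJ)/def2-SVP to ωB97X-D/def2-SVP//B3LYP-D3(BJ)/def2-SVP, in electronic energy in the gas phase, raises the barrier, counted from the reactant at its lowest located minimum, by 1.3 kcal/mol. On the next line, going from B3LYP-D3(BJ)/def2-SVP to ωB97X-D/def2-TZVP//B3LYP-D3(BJ)/def2-SVP, in electronic energy in the gas phase, lowers the barrier, counted from the reactant at its lowest located minimum, by 5.1 kcal/mol. And for the third functional, going from B3LYP-D3(BJ)/def2-SVP to ωB97M-V/def2-TZVP//B3LYP-D3(BJ)/def2-SVP, in electronic energy in the gas phase, lowers the barrier, counted from the reactant at its lowest located minimum, by 4.3 kcal/mol.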